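The drawing comes first: `[CH2:8]=[CH:3][CH:9]=[CH2:1].O=C(C(F)(F)F)[C:7]1=[CH:5]CCC1>>O=C(C(F)(F)F)[C@@:7]12CCC[C@@H:5]1[CH2:1][CH:9]=[CH:3][CH2:8]2`. On the ring partner, C7 carries a ketone carbonyl whose far side ends in a trifluoromethyl group, and C7 is joined by its double bond to C5. C5 carries one hydrogen. Both C7 and C5 belong to a five-membered ring. On the diene, C8 and C1 are the two methylene ends, with hydrogens alone on them, and C3 and C9 are the inner atoms.

Reading across the arrow, C8-C7 forms and C1-C5 forms, so a new six-membered ring closes onto the old five-membered one. C3-C9 rises to a double bond. C8-C3 drops to a single bond, C9-C1 drops to a single bond, and C7-C5 drops to a single bond. As drawn, from left to right, this step is a Diels-Alder reaction. The group on the reacting carbon of the ring sits under the diene's two inner atoms, and the ring that holds the reacting double bond points away from them.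

The saddle point and the minima on both sides were optimised at B3LYP-D3(BJ)/def2-SVP, and every other level here is a single point on those structures. For anyone planning this step, two questions come up. How high is the barrier at the level that found the structures? And what number does each other level put on that same saddle point?

Here the level is B3LYP-D3(BJ)/def2-SVP in the gas phase, energies are told in electronic energy and a barrier is measured from the separated molecules, save where something else is named. The calculation finds a barrier that comes to 8.5 kcal/mol above the separated molecules, in electronic energy at B3LYP-D3(BJ)/def2-SVP in the gas phase. For the whole step there is a reaction energy that comes to -39.8 kcal/mol between the separate, relaxed molecules of the two sides, in electronic energy at B3LYP-D3(BJ)/def2-SVP in the gas phase.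

Now keep the functional and swap only the basis set. On those same geometries the calculation yields a barrier that comes to 13.8 kcal/mol above the separated molecules, in electronic energy at B3LYP-D3(BJ)/def2-TZVP//B3LYP-D3(BJ)/def2-SVP in the gas phase. Its energy for the whole step is a reaction energy that comes to -30.5 kcal/mol between the separate, relaxed molecules of the two sides, in electronic energy at B3LYP-D3(BJ)/def2-TZVP//B3LYP-D3(BJ)/def2-SVP in the gas phase. In electronic energy in the gas phase, the change from B3LYP-D3(BJ)/def2-SVP to B3LYP-D3(BJ)/def2-TZVP//B3LYP-D3(BJ)/def2-SVP raises the barrier, counted from the separated molecules, by 5.3 kcal/mol.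

The next level swaps functional and basis set at once. Here the saddle point stands at a barrier that comes to 11.2 kcal/mol above the separated molecules, in electronic energy at M06-2X/6-31G(d)//B3LYP-D3(BJ)/def2-SVP in the gas phase. The step as a whole comes with a reaction energy that comes to -46.1 kcal/mol between the separate, relaxed molecules of the two sides, in electronic energy at M06-2X/6-31G(d)//B3LYP-D3(BJ)/def2-SVP in the gas phase. In electronic energy in the gas phase, the change from B3LYP-D3(BJ)/def2-SVP to M06-2X/6-31G(d)//B3LYP-D3(BJ)/def2-SVP raises the barrier, counted from the separated molecules, by 2.7 kcal/mol.

Two levels remain, each with a new functional on the basis set of the second level. What do they say? The first of them puts forward a barrier that comes to 16.6 kcal/mol above the separated molecules, in electronic energy at ωB97X-D/def2-TZVP//B3LYP-D3(BJ)/def2-SVP in the gas phase. From reactants to product it has a reaction energy that comes to -39.8 kcal/mol between the separate, relaxed molecules of the two sides, in electronic energy at ωB97X-D/def2-TZVP//B3LYP-D3(BJ)/def2-SVP in the gas phase. In electronic energy in the gas phase, the change from B3LYP-D3(BJ)/def2-SVP to ωB97X-D/def2-TZVP//B3LYP-D3(BJ)/def2-SVP raises the barrier, counted from the separated molecules, by 8.1 kcal/mol.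

The other one gives a barrier that comes to 15.9 kcal/mol above the separated molecules, in electronic energy at ωB97M-V/def2-TZVP//B3LYP-D3(BJ)/def2-SVP in the gas phase. Across the whole step it has a reaction energy that comes to -41.4 kcal/mol between the separate, relaxed molecules of the two sides, in electronic energy at ωB97M-V/def2-TZVP//B3LYP-D3(BJ)/def2-SVP in the gas phase. In electronic energy in the gas phase, the change from B3LYP-D3(BJ)/def2-SVP to ωB97M-V/def2-TZVP//B3LYP-D3(BJ)/def2-SVP raises the barrier, counted from the separated molecules, by 7.4 kcal/mol.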